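In the drawing `CC/[N:8]=[C:3](\C)[O:7][C:4](=O)COC(C)=O>>CC[N:8]([C:3](C)=[O:7])[C:4](=O)COC(C)=O`, N8 carries an ethyl group and is joined by a double bond to C3, and C3 bears a methyl group and O7. O7 links C3 to C4, a carbonyl carbon whose other neighbour is a methylene group carrying the oxygen of an acetate ester. The step drawn here, read from left to right, is a Mumm rearrangement. The reactant is a single open-chain molecule with no ring and no formal charge. N8 and C4 stand at the two ends of the chain N8, C3, O7, C4. Between these two ends the new N8-C4 bond forms, and O7-C4 breaks in the same step. C3-N8 drops to a single bond, and C3-O7 rises to a double bond. The product is an imide: N8 now bears the ethyl group, C3 and C4, and C3 is the carbonyl carbon of an acetyl group, with O7 as its carbonyl oxygen. In this class one molecule passes through the saddle point; its barriers here are measured from the reactant at its lowest located minimum, at B3LYP-D3(BJ)/def2-SVP, gas phase, on that level's own geometries and harmonic frequencies. The zero-point energy is the vibrational energy left at absolute zero; the saddle point's share less the starting point's is added to the electronic barrier. This step's correction, -0.7 kcal/mol, is the barrier with zero-point energy, 15.2 kcal/mol, less the electronic barrier, 15.9 kcal/mol. With 155 of the class's steps counted the median correction is -0.8 kcal/mol; four in five range from -1.1 kcal/mol to -0.6 kcal/mol; the step told here lies inside that range. Once 0.8 kcal/mol was taken off, the electronic barrier came within the margin, 0.3 kcal/mol, of the barrier with zero-point energy in at least four of five counted steps; estimate a further step likewise. Checked on this step itself: 15.1 kcal/mol from the rule, 15.2 kcal/mol from the calculation, a distance of 0.1 kcal/mol, inside the margin.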